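Which bonds change in this step, and how high is its barrier?

Good question, and we can take it slowly, starting with the groups on the reactant, `CN(C)C(=O)c1ccc(-[c:8]2[n:4][s:6][c:1](=O)[o:5]2)cc1`. C8 carries a benzene ring, and that benzene ring bears a dimethylamide group at the position opposite C8. The reacting part is a five-membered ring, which runs from C8 to N4, on to S6, on to C1, on to O5 and back to C8. C1 sits between S6 and O5 and bears a carbonyl oxygen outside the ring. N4 and S6 carry no groups of their own, and neither does O5.

Now write out the whole step, so that both sides stand in front of you: `CN(C)C(=O)c1ccc(-[c:8]2[n:4][s:6][c:1](=O)[o:5]2)cc1>>CN(C)C(=O)c1ccc([C:8]#[N+:4][S-:6])cc1.O=[C:1]=[O:5]`. Go through the ring one bond at a time. C8-O5 breaks, and S6-C1 breaks. Those two breaks cut the ring into two fragments. One fragment holds C1, O5 and the carbonyl oxygen, and it is carbon dioxide, in which C1-O5 rises to a double bond. The other fragment is a nitrile sulfide, in which C8-N4 rises to a triple bond. Its chain runs from C8 through N4 to S6, with a formal positive charge on N4 and a formal negative charge on S6. The benzene ring and the dimethylamide group stay as drawn. No pair of atoms becomes newly bonded here.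

That answers your first question, and the drawing can take us no further. How high is the saddle point between these two sides?

Each number in a solvent rests on single points at the gas-phase geometries, in electronic energy at B3LYP-D3(BJ)/def2-SVP, and is set against the gas phase; the barrier is counted from the minimum at the reactant end of the path; up to 0.5 kcal/mol counts as about the same. The calculation finds a barrier of 34.1 kcal/mol in the gas phase. Both breaking bonds lie in the one ring, with O5 between C1 and C8. Acetonitrile lowers the barrier by 1.1 kcal/mol in the conductor-like model and lowers it by 1.6 kcal/mol in SMD. S6 ends as the terminal atom of its fragment. Toluene lowers the barrier by 0.5 kcal/mol in the conductor-like model and lowers it by 0.9 kcal/mol in SMD: the first counts as about the same as in the gas phase. C1 ends bonded to its two oxygens alone. Acetonitrile leaves the barrier 0.6 kcal/mol below where toluene leaves it, both in the conductor-like model. The charges are IAO charges. The labelled atoms are the ring atoms as drawn, C8, N4, S6, C1 and O5, and at them C8-O5 and S6-C1 break, C8-N4 rises to a triple bond and C1-O5 rises to a double bond. At the transition state the labelled atoms bear 0.20 e less charge, signs aside, than at the reactant end of the path. In every 100 steps computed alike whose labelled atoms bear over 0.10 e less charge, signs aside, at the transition state, acetonitrile in the conductor-like model lowers the barrier in 31, raises it in 34 and leaves it about the same in 35: this step belongs to the 31 with the lower barrier; in SMD acetonitrile lowers this step's barrier. B3LYP-D3(BJ)/def2-SVP puts this step's gas-phase barrier too low: on the same geometries ωB97M-V/def2-TZVP gives 42.0 kcal/mol.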